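What could the forecaster see? The two drawn reactants, the drawn product, the list of changing bonds, and what was asked. No number of any calculation. I begin where it began.

The reactants are `C[N:3]=[C:6]=O` and `C[C:1](C)=[NH:2]`. The product is `C[N:3]1[C:6](=O)[C:1](C)(C)[NH:2]1`. I read the labels. C6 sits between N3 and the oxygen. C1 bears two methyl groups and is doubly bonded to N2. In the product the four labelled atoms make a ring of four. C6-C1 forms. N3-N2 forms. N3-C6 drops to a single bond. C1-N2 drops to a single bond. Nothing breaks outright.

Now the forecaster's reasoning. The forecaster judged C6 and C1 to be the electrophilic atoms of their molecules. It thought of N3 and N2 as the nucleophilic ones. The forecaster reasoned that the new bonds would join like to like, so no help from polarity should be available. It expected repulsion between the two nitrogen lone pairs to add to the cost. It also expected the two methyl groups on C1 to hamper the approach of C6. The forecaster concluded that the barrier should be high. On the geometry, the forecaster argued that the carbon-carbon bond should be somewhat more advanced, being the stronger of the two. It expected the nitrogen-nitrogen bond to stand at a slightly longer distance. The forecaster pictured both bonds as roughly equally developed, so the transition state should sit centrally.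

Now the calculation. I take the geometry as my opening question. How close are the four atoms at the saddle point? The calculation gives 1.70 Å for C6-C1 and 2.20 Å for N3-N2 at the transition state. Lengths alone do not tell me how far each bond has changed. For that I need a convention: charges are IAO charges and bond orders are Wiberg bond orders in the IAO basis, at B3LYP-D3(BJ)/def2-SVP on the data set's geometries. On the carbon-carbon bond: C6-C1 has made 70% of its change in bond order at the transition state. On the nitrogen-nitrogen bond: N3-N2 has made 38% of its change in bond order. I set the two side by side: the bond order of N3-N2 at the transition state, 0.37, is smaller than that of C6-C1, 0.62. So the two bonds are less equally developed than the forecaster pictured. On the pair as a whole: the two forming bonds have made 54% of their change in bond order on average at the transition state. The two former double bonds show an N3-C6 bond order of 1.37 and a C1-N2 bond order of 1.23.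

Next, how high? I fix the convention for energies: energies are given in electronic energy at B3LYP-D3/TZVP in the gas phase, unless something else is named, and a barrier is counted from the separate reactants, each as the data set optimised it on its own. The RGD1 data set reports no path followed from this saddle point at a DFT level; it assigned the saddle point to this reaction with a trained classifier; the energies, at B3LYP-D3/TZVP, are the set's own, and the bond orders and charges are ours, at B3LYP-D3(BJ)/def2-SVP on the set's geometries. The calculation gives a barrier of 63.5 kcal/mol in electronic energy at B3LYP-D3/TZVP in the gas phase (above the separate reactants, each as the data set optimised it on its own). For the two sides it gives a reaction energy in electronic energy at B3LYP-D3/TZVP in the gas phase (between the molecules of the two sides, each as the data set optimised it on its own) that comes to 18.5 kcal/mol. For the way back it gives a reverse barrier of 45.0 kcal/mol in electronic energy at B3LYP-D3/TZVP in the gas phase (above the product as the data set optimised it on its own).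

Now the verdicts, item by item. On the barrier: the blind forecast of 41.0 kcal/mol for the barrier in electronic energy at B3LYP-D3/TZVP in the gas phase (above the separate reactants, each as the data set optimised it on its own) came out 22.5 kcal/mol too low. On the carbon-carbon distance: the blind forecast of 2.05 Å for C6-C1 at the transition state came out 0.35 Å too long. On the nitrogen-nitrogen distance: the forecast of 2.20 Å for N3-N2 came out exactly right, which counts as a hit. On the position of the saddle point: the blind forecast that the transition state would be central holds: the transition state is central.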